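`C[C@:1]12[C@@H](C(=O)C(F)(F)F)C[C@H:6]([CH:4]=[N:3]1)[N:2]=[N:5]2`

A methyl group and a ring carbon bearing the trifluoroacetyl group sit on C1, and a single hydrogen sits on C6, in the step `C[C@:1]12[C@@H](C(=O)C(F)(F)F)C[C@H:6]([CH:4]=[N:3]1)[N:2]=[N:5]2>>C[C:1]1=[N:3][CH:4]=[CH:6]C[C@@H]1C(=O)C(F)(F)F.[N:2]#[N:5]`. As drawn, from left to right, this step is a retro-Diels-Alder loss of dinitrogen from the bridged adduct of an azine and an alkene or allene. The reactant, `C[C@:1]12[C@@H](C(=O)C(F)(F)F)C[C@H:6]([CH:4]=[N:3]1)[N:2]=[N:5]2`, is a bicycle with C1 and C6 as its bridgeheads, joined by three bridges of two atoms each. One bridge is the nitrogen pair N2 and N5, linked by a double bond, with N5 on C1 and N2 on C6. A second bridge holds a carbon-nitrogen double bond between C4 and N3, with N3 on C1 and C4, which carries one hydrogen, on C6. The third bridge is carbon alone: a methylene group on C6 and, on C1, the carbon that carries the trifluoroacetyl group, a carbonyl carbon bonded to a trifluoromethyl group. The nitrogen pair loses both its links to the bridgeheads: C1-N5 breaks and N2-C6 breaks. N2 and N5 leave as dinitrogen, `[N:2]#[N:5]`, and N5-N2 rises to a triple bond. In the second bridge, C4-N3 drops to a single bond, while C1-N3 and C6-C4 each rise to a double bond. With the nitrogen pair gone, the bicycle has opened to the single six-membered ring of `C[C:1]1=[N:3][CH:4]=[CH:6]C[C@@H]1C(=O)C(F)(F)F`, in which N3 is the one nitrogen and C1 has N3 as its one nitrogen neighbour. The two barriers told here count from the reactant at its lowest located minimum; in this class one molecule passes through the saddle point; all at B3LYP-D3(BJ)/def2-SVP in the gas phase, the geometries and harmonic frequencies too. To the electronic barrier is added the change in zero-point energy, the energy that a molecule's vibrations keep even at absolute zero. In electronic energy the barrier is 6.7 kcal/mol, with zero-point energy 4.9 kcal/mol: this step's correction comes to -1.8 kcal/mol. Four in five of 562 counted steps of the class show a correction from -2.0 kcal/mol to -1.7 kcal/mol, median -1.9 kcal/mol; this step's correction lies inside that range. Take 1.9 kcal/mol off a further step's electronic barrier to estimate its barrier with zero-point energy; of the class's counted steps at least four in five lay within the margin, 0.2 kcal/mol. On this step the rule predicts 4.8 kcal/mol, the calculation finds 4.9 kcal/mol, 0.1 kcal/mol away, inside the margin.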